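`O=[CH:9][C@@H:6]1NC[C@@H:7]1[OH:5]`

What sits on the atoms that react? C6 carries an aldehyde group, whose carbon is C9, and is bonded to the ring nitrogen. Its neighbour C7 carries a hydroxyl group, whose oxygen is O5, and is bonded to the ring methylene. The two carbons belong to a four-membered azetidine ring of three carbons and one nitrogen; each bears one hydrogen, and both are stereocentres as drawn. The step as drawn is `O=[CH:9][C@@H:6]1NC[C@@H:7]1[OH:5]>>C1N[CH:6]=[CH:7]1.O=[CH:9][OH:5]`.

This step is classed by the bonds that change in it: a carbon-oxygen bond forms, a carbon-carbon bond breaks, a carbon-oxygen bond breaks and a carbon-carbon single bond becomes a double bond; the other members are steps that start from one molecule, taken from two public data sets and computed anew, that share this pattern. Of a structure only the changing bonds, and which of them have an atom in common, decide on membership; 10 non-hydrogen atoms is the largest member's size.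

Which bonds change, and between which atoms? O5-C7 breaks and C6-C9 breaks, so the hydroxyl group and the aldehyde group both part from the ring. O5-C9 forms, and this new bond joins those two groups to each other. C7-C6 rises to a double bond.

What shape do the reacting atoms take at the saddle point? O5, C9, C6 and C7 form a ring of four atoms there.

What comes out? Two molecules. One is formic acid, `O=[CH:9][OH:5]`, whose carbon C9 now bears the hydroxyl group of O5. The other is the unsaturated ring `[CH:7]1=[CH:6]NC1`, where C6 and C7 each now bear a single hydrogen and no other substituent.

Counted from the minimum at the reactant end of the path: electronic energies, gas phase, geometries from B3LYP-D3(BJ)/def2-SVP throughout.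

At B3LYP-D3(BJ)/def2-SVP this step's barrier is 62.4 kcal/mol, at ωB97M-V/def2-TZVP 64.5 kcal/mol: a move by +2.1 kcal/mol.

Over 343 steps of the class, computed alike, that change has a median of +3.6 kcal/mol; its middle eight tenths run from +0.9 kcal/mol to +6.6 kcal/mol: this step lies inside that span.

The barrier at ωB97M-V/def2-TZVP of a next step computed alike is estimated by its barrier at B3LYP-D3(BJ)/def2-SVP with the class's median added, give or take 3.0 kcal/mol: of the steps counted, eight of ten or more bear that out.

This step's own two misses: 2.1 kcal/mol with nothing added, 1.5 kcal/mol with the median added (66.0 kcal/mol against 64.5 kcal/mol); the second is within the allowance.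

This step belongs to the 343 steps counted.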